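`c1cc(NC(C[O:6][CH:7]2[CH2:1][CH2:2][NH:8][CH2:4][CH2:5]2)=O)cc2CC[C@@H](CC(O)=O)C(c12)=O`

The saturated ring C5-C4-N8-C2-C1-C7 is the part that moves in `c1cc(NC(C[O:6][CH:7]2[CH2:1][CH2:2][NH:8][CH2:4][CH2:5]2)=O)cc2CC[C@@H](CC(O)=O)C(c12)=O`. No bond forms or breaks: this is a piperidine ring passing out of its chair. Its atoms fold about their ring bonds while every attached group rides along. Both geometries and energies rest on OrbMol v2 (a neural network potential). Nitrogen N8 sits opposite C7 across the ring and carries H8 as its one substituent. The ring carbons C1, C2, C4 and C5 are methylene groups with nothing further attached. Carbon C7 carries the ether oxygen O6, and from O6 a methylene group leads to an amide carbonyl. The amide nitrogen joins a benzene ring, which is fused to a second ring bearing a ketone, and the carbon beside that ketone holds an acetic acid arm. The drawing fixes these bonds and leaves the shape of the ring open. Which chair does the ring occupy at the start, and where do H8 and O6 point in it? What shape does the ring reach at the end? Does N8 change its geometry on the way, and how deep is the pucker at the top? What energy does the passage cost? The potential was trained to match ωB97M-V in def2-TZVPD. The chair is the one in which H8 on N8 is axial and O6 on C7 is equatorial. The two minima are a chair and a twist-boat. The angle sum at N8 moves from about 330° through 331° at the top to about 330°. The total pucker of the ring reads 0.54 Å at the top, against 0.54 Å in the chair and 0.73 Å in the twist-boat. Gas-phase electronic energy is meant, measured from the first minimum. The passage from the chair to the twist-boat crosses a 10.6 kcal/mol barrier. The path started from one starting conformer. The end lies 5.4 kcal/mol above the start, and the twist-boat holds the ring behind a barrier of 5.2 kcal/mol for the way back. The other chair lies beyond this step and was not computed.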